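Two bonds have to be made in `CC(C)(C)[N:8]=[N+:5]=[N-:4].C[C:3](C)=[CH2:7]>>CC(C)(C)[N:8]1[N:5]=[N:4][C:3](C)(C)[CH2:7]1`: N8-C7 and N4-C3. In the azide `CC(C)(C)[N:8]=[N+:5]=[N-:4]`, N8 is the nitrogen that carries the tert-butyl group, N5 is the central nitrogen with the formal positive charge, and N4 is the terminal nitrogen with the formal negative charge. In the alkene `[CH2:7]=[C:3](C)C`, C7 is the methylene end and C3 is the carbon that bears two methyl groups. As drawn, N8-N5 drops to a single bond and C7-C3 drops to a single bond.

The drawing of the product `C[C:3]1(C)[CH2:7][N:8](C(C)(C)C)[N:5]=[N:4]1` joins N8 to C7 and N5, and joins C3 to N4 and C7. N5 and N4 are joined by a double bond there, and the formal charges are gone. The new ring has five atoms: the azide supplies three of them and the alkene two. The tert-butyl group stays on N8, and both methyl groups stay on C3.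

The step drawn here, read from left to right, is a 1,3-dipolar cycloaddition of an azide to an alkene. The path runs in one stage.

The account now needs numbers. Unless something else is named, an energy here is an electronic energy at B3LYP-D3(BJ)/def2-SVP in the gas phase and a barrier is counted from the complex of the two partners. Bond orders are Wiberg bond orders in the IAO basis.

The atoms to watch are N8, C7, N4 and C3. How far apart are N8 and C7, and N4 and C3, near the start of the stretch? In the calculation, at 2% of the stretch of the path in which the bonds change, the electronic energy at B3LYP-D3(BJ)/def2-SVP in the gas phase is 11.6 kcal/mol above the complex of the two partners, with N8-C7 at 2.52 Å (bond order 0.06), N4-C3 at 2.62 Å (0.05).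

How high is the transition state that lies between the complex of the two partners and the ring? The calculation gives a 21.7 kcal/mol barrier at B3LYP-D3(BJ)/def2-SVP in the gas phase, in electronic energy, above the complex of the two partners. Beside it stands a 26.1 kcal/mol barrier at ωB97M-V/def2-TZVP//B3LYP-D3(BJ)/def2-SVP in the gas phase, in electronic energy, above the complex of the two partners.

Where on the path does the transition state lie? The transition state is reached at 43% of the stretch of the path in which the bonds change.

Next in view are the same four atoms. What are the distances from N8 to C7 and from N4 to C3 at the transition state? At 43% of the stretch of the path in which the bonds change, the electronic energy at B3LYP-D3(BJ)/def2-SVP in the gas phase is 21.7 kcal/mol above the complex of the two partners, with N8-C7 at 2.16 Å (bond order 0.34), N4-C3 at 2.14 Å (0.34).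

How far have the two forming bonds come there, judged by their bond orders? The two forming bonds have made 35% of their change in bond order at the transition state, on average: by that measure (under 40% early, over 60% late) it is early; where it lies on the way, in per cent of the stretch, is another measure.

The two new bonds N8-C7 and N4-C3 remain the ones to read. What do they look like near the close of the stretch? Along the computed path, at 99% of the stretch of the path in which the bonds change, the electronic energy at B3LYP-D3(BJ)/def2-SVP in the gas phase is 10.9 kcal/mol below the complex of the two partners, with N8-C7 at 1.59 Å (bond order 0.92), N4-C3 at 1.57 Å (0.91).

The point at 99% of that stretch is not the path's end: its energy stands 10.2 kcal/mol above the minimum at the product end of the path. For the whole step, the calculation arrives at a -21.1 kcal/mol reaction energy at B3LYP-D3(BJ)/def2-SVP in the gas phase, in electronic energy, between the minima at the two ends of the path.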